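Notes to self on what "the barrier" means for this azide plus alkyne step, `N#CC[N:6]=[N+:3]=[N-:8].C1CC1[C:7]#[CH:5]>>N#CC[n:6]1[n:3][n:8][cH:5][c:7]1C1CC1`. Start with the drawing. The azide `N#CC[N:6]=[N+:3]=[N-:8]` carries a cyanomethyl group on N6, and N8 is the free terminal nitrogen. The alkyne `[CH:5]#[C:7]C1CC1` carries a cyclopropyl group on C7, while C5 bears only hydrogen. N6-C7 forms and N8-C5 forms, so the two substituted atoms end up as neighbours in the five-membered ring of `N#CCn1nncc1C1CC1`.

The forecaster reasoned that both new bonds would close in a single transition state. It reasoned that the cyanomethyl group would make the azide a better acceptor, and that the cyclopropyl group would push electron density into the alkyne. The barrier should therefore sit below that of a plain, unactivated pair. The forecaster thought that having the two substituents side by side would cost something again. Uncatalysed reactions of this type were expected to need heating, and the guessed barrier was a balance of these points. The forecaster also expected a strongly energy-releasing step, since an energy-rich azide and a triple bond would be traded for a stable ring with two new single bonds.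

Convention before any number: energies are given in electronic energy at ωB97M-V/def2-TZVP//B3LYP-D3(BJ)/def2-SVP in the gas phase, unless something else is named, and a barrier is counted from the separated molecules. The saddle point then stands as an 18.0 kcal/mol barrier in electronic energy above the separated molecules at ωB97M-V/def2-TZVP//B3LYP-D3(BJ)/def2-SVP in the gas phase. The blind forecast of 26.0 kcal/mol for the barrier in electronic energy above the separated molecules at ωB97M-V/def2-TZVP//B3LYP-D3(BJ)/def2-SVP in the gas phase came out 8.0 kcal/mol too high. For the whole step the calculation finds a reaction energy in electronic energy between the separate, relaxed molecules of the two sides at ωB97M-V/def2-TZVP//B3LYP-D3(BJ)/def2-SVP in the gas phase that comes to -74.8 kcal/mol. On the energy released, the blind forecast of -62.0 kcal/mol for the reaction energy in electronic energy between the separate, relaxed molecules of the two sides at ωB97M-V/def2-TZVP//B3LYP-D3(BJ)/def2-SVP in the gas phase came out 12.8 kcal/mol too high.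

Now the kinds of energy, one at a time. Zero-point energy is the vibrational energy that a molecule keeps even in its lowest vibrational state. With it included I get an 18.7 kcal/mol barrier in electronic energy with zero-point energy above the separated molecules at ωB97M-V/def2-TZVP//B3LYP-D3(BJ)/def2-SVP in the gas phase. Next step along, going from electronic energy to enthalpy at B3LYP-D3(BJ)/def2-SVP in the gas phase moves the barrier, counted from the separated molecules, by 0.3 kcal/mol, which counts as about the same. The free energy is another matter: going from electronic energy to free energy (harmonic, 1 atm) at B3LYP-D3(BJ)/def2-SVP in the gas phase raises the barrier, counted from the separated molecules, by 12.8 kcal/mol. The resulting value is a 30.8 kcal/mol barrier in free energy (harmonic, 1 atm) above the separated molecules at ωB97M-V/def2-TZVP//B3LYP-D3(BJ)/def2-SVP in the gas phase. Treating the low modes differently leaves a 31.6 kcal/mol barrier in free energy (low modes after Grimme, 1 atm) above the separated molecules at ωB97M-V/def2-TZVP//B3LYP-D3(BJ)/def2-SVP in the gas phase. Changing the standard state as well leaves a 29.8 kcal/mol barrier in free energy (low modes after Grimme, 1 M) above the separated molecules at ωB97M-V/def2-TZVP//B3LYP-D3(BJ)/def2-SVP in the gas phase.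

Finally the starting point of the count. The two partners form a complex ahead of the saddle point, and from there the same saddle point is a 22.1 kcal/mol barrier in electronic energy above the complex of the two partners at ωB97M-V/def2-TZVP//B3LYP-D3(BJ)/def2-SVP in the gas phase. In free energy that zero yields a 23.5 kcal/mol barrier in free energy (low modes after Grimme, 1 atm) above the complex of the two partners at ωB97M-V/def2-TZVP//B3LYP-D3(BJ)/def2-SVP in the gas phase. At the geometry level, counted from the complex of the two partners the barrier in electronic energy at B3LYP-D3(BJ)/def2-SVP in the gas phase is 5.6 kcal/mol higher than counted from the separated molecules. Keep basis-set superposition in mind: with a double-zeta basis, partners that sit close use each other's basis functions, so the complex and the saddle point both come out a few kcal/mol too low relative to the separated molecules.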